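`CCO[C@H:3]1[CH2:4][CH:1]=[N:2]1`

An ethoxy group sits on C3 of a four-membered ring, and a single hydrogen shares that carbon with it; the reaction as drawn is `CCO[C@H:3]1[CH2:4][CH:1]=[N:2]1>>CCO/[CH:3]=[N:2]/[CH:1]=[CH2:4]`. As drawn, from left to right, this step is a four-electron ring opening of a 1-azetine.

The four ring atoms are C3, C4, C1 and N2, and the ring holds one double bond, the one joining C1 to N2. C3 is a saturated carbon bonded to the ring nitrogen and to the methylene carbon C4. With the ethoxy oxygen and its hydrogen, it is the one stereocentre in the drawing. C4 carries two hydrogens and stands between C3 and C1, with no substituent of its own. C1 carries one hydrogen and no other group. N2 carries nothing beyond its ring bonds to C1 and C3. The ethyl chain stands outside the ring, and its oxygen is the one atom beyond hydrogen attached to any ring atom from outside.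

One bond breaks: C4-C3, the ring bond between the methylene carbon and the carbon that bears the ethoxy group. Breaking it opens the ring. The other three changes are changes of bond order, and the drawn structures show each of them. C1-N2 drops to a single bond. N2-C3 rises to a double bond. C4-C1 rises to a double bond. The carbon-oxygen bonds of the ethoxy group stand on neither list of changes.

The product, `[CH2:4]=[CH:1]/[N:2]=[CH:3]/OCC`, is an open chain with two new double bonds joined through N2: C3 now bears the ethoxy group and its hydrogen on a carbon-nitrogen double bond, and C4 is now a terminal methylene on C1.

B3LYP-D3(BJ)/def2-SVP, gas phase, for energies, geometries and harmonic frequencies alike; in this class one molecule passes through the saddle point, and both barriers count from the reactant at its lowest located minimum. Vibrations keep half a quantum each even at absolute zero: the zero-point energy; its change on the way to the saddle point goes into the barrier. The barrier goes from 20.8 kcal/mol in electronic energy to 19.7 kcal/mol with zero-point energy: by -1.1 kcal/mol. 329 reactions counted for the class: a median correction of -1.8 kcal/mol, four in five between -2.1 kcal/mol and -1.5 kcal/mol. Among these reactions a correction of -1.8 kcal/mol brought the electronic barrier to the one with zero-point energy, within a margin of 0.3 kcal/mol, in at least four cases in five. What the median correction gives here, 19.0 kcal/mol, misses the computed 19.7 kcal/mol by 0.7 kcal/mol: outside the margin.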